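`[BH3-:4][NH3+:8].COC[C:9](c1ccncc1)=[O:6]>>[BH2:4][NH2:8].COC[C@@H:9](c1ccncc1)[OH:6]`

`[BH3-:4][NH3+:8].COC[C:9](c1ccccc1F)=[O:6]>>[BH2:4][NH2:8].COC[C@H:9](c1ccccc1F)[OH:6]`

The two reactions shown share their class: either one, taken from left to right as drawn, is a transfer of two hydrogens from an amine borane to a carbonyl group.

Both reactions have the same amine borane on the left-hand side, with a formal negative charge on B4 and a formal positive charge on N8. Both have the same neutral boron-nitrogen compound on the right-hand side, which lacks H4 and H8. In both, the partner on the left-hand side is a ketone with C9 as its carbonyl carbon, double-bonded to O6 and carrying a methoxymethyl group; on the right-hand side that partner has become a secondary alcohol. Two bonds are new on the right-hand side: H4-C9 and H8-O6. Two are gone: B4-H4 and H8-N8. C9-O6 drops to a single bond. One group is changed between the two members, and it is the ring on C9. The 4-pyridyl member carries a pyridine ring, joined through the ring carbon opposite the ring nitrogen; the 2-fluorophenyl member carries a benzene ring with fluorine on the ring carbon next to the point of attachment. That ring sits directly on C9, an atom whose bonds change, on the left-hand side and the right-hand side alike.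

Reaction energies are ranked with their signs, the more negative being the lower, and not ranked at 1.0 kcal/mol or less apart; in the solvent model no structure is relaxed again: reactants and products stand as optimised in the gas phase; what is compared throughout is the electronic reaction energy at B3LYP-D3(BJ)/def2-SVP; either member's reaction energy is a difference between the separate, relaxed molecules of the two sides: right-hand side less left-hand side.

The reaction energies in the gas phase are -21.5 kcal/mol (the 4-pyridyl member) and -21.7 kcal/mol (the 2-fluorophenyl member): too close to call, the difference being 0.2 kcal/mol.

For the reaction energy in a conductor-like polarizable continuum model of acetonitrile the calculation returns -11.1 kcal/mol for the 4-pyridyl member and -9.6 kcal/mol for the 2-fluorophenyl member; the difference comes to 1.5 kcal/mol, and the lower value belongs to the 4-pyridyl member.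

The difference, the 2-fluorophenyl member's reaction energy less the 4-pyridyl member's, is itself a reaction energy: that of a formal exchange, the 2-fluorophenyl member's reaction run forwards and the 4-pyridyl member's run backwards.

As the medium changes, the 4-pyridyl member's reaction energy shifts by +10.4 kcal/mol, the 2-fluorophenyl member's by +12.1 kcal/mol; the difference was -0.2 kcal/mol and becomes +1.5 kcal/mol: a change of 1.7 kcal/mol.

Within the class (271 counted pairs from 249 reactions), the median shift of a reaction energy is 10.4 kcal/mol in size, the median change of a difference 0.6 kcal/mol; eight in ten differences change by 1.3 kcal/mol or less; a lower member can be named in the gas phase in 198 pairs: in the conductor-like model of acetonitrile the same member is lower in 183, the other in 1, and the call is too close in 14; this pair is one of the pairs counted for the class.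

In the case of one more pair from this class, carry the difference in the gas phase over unchanged; eight times out of ten the difference in the conductor-like model of acetonitrile lies within 1.3 kcal/mol of that; in 183 of the 198 ranked pairs the lower member stays the same; one reaction energy alone shifts by 10.4 kcal/mol in the median, at least double the 0.6 kcal/mol of a difference; whether the continuum model is right in itself, these counts do not say.

Held against that rule, this pair's difference changes by 1.7 kcal/mol, outside the rule's 1.3 kcal/mol; no ranking can be given in the gas phase; in the conductor-like model of acetonitrile the 4-pyridyl member is the lower.

How often such an estimate holds was counted on some computed cases of the class; for further cases it may hold less often.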